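What has to happen to the bonds in `N#C[C:2]1(C#N)[CH2:8][N:7]1c1ccccc1Cl>>N#C[C-:2](C#N)[N+:7](c1ccccc1Cl)=[CH2:8]`, and how high is the barrier for it?

Start with the bonds. C2-C8 breaks, and N7-C8 rises to a double bond. As drawn, from left to right, this step is a ring opening of an aziridine to an azomethine ylide.

Now the reactant, atom by atom. It holds a three-membered ring of C2, C8 and N7. C2 is a ring carbon with four bonds to heavy atoms: one to C8, one to N7, and one to each of two cyano groups, so it carries no hydrogen. C8 is a methylene carbon, with two hydrogens, and its other two bonds go to C2 and N7. N7 is the ring nitrogen; its third bond goes to a benzene ring that has a chlorine on the carbon next to the one attached to N7. Every atom in the reactant is formally neutral, and the molecule as a whole has no charge.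

The ring opens at one edge, the edge between the two carbons. N7 keeps its link to C2 and its link to the aryl ring, neither cyano group changes its connections, and the chlorine stays where it is.

In the product the three former ring atoms form an open chain, C2 to N7 to C8, with the nitrogen in the middle. C8 is now a terminal methylene group doubly bonded to N7, N7 bears a formal positive charge, and C2 bears a formal negative charge beside its two cyano groups. The product as a whole stays neutral.

Counted from the reactant at its lowest located minimum: electronic energies, gas phase, geometries from B3LYP-D3(BJ)/def2-SVP throughout. Between B3LYP-D3(BJ)/def2-SVP and ωB97M-V/def2-TZVP this step's barrier moves by +8.3 kcal/mol: from 26.4 kcal/mol to 34.7 kcal/mol. Of its class 57 steps are computed alike: for them that move has a median of +8.1 kcal/mol, and eight of ten lie between +7.3 kcal/mol and +8.3 kcal/mol: this step lies at the upper edge of that span. The barrier at B3LYP-D3(BJ)/def2-SVP with the class's median added came within 0.8 kcal/mol of the barrier at ωB97M-V/def2-TZVP in eight of ten or more of these steps: allow for as much on a next step of the class. For this step the sum is 34.5 kcal/mol and the barrier at ωB97M-V/def2-TZVP 34.7 kcal/mol: 0.2 kcal/mol apart, within the allowance.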